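The question is this: for the step `Clc1ccc([N:9]=[N+:5]=[N-:1])cc1.c1cc([C:6]#[CH:8])co1>>Clc1ccc(-[n:9]2[n:5][n:1][cH:8][c:6]2-c2ccoc2)cc1`, how high is the barrier, how long are the two forming bonds at the transition state, and how far along the path does that transition state stand?

The forecaster had the two structures, the bonds that change and this question in front of it, and it had no number of the calculation. The step drawn here, read from left to right, is a 1,3-dipolar cycloaddition of an azide to an alkyne. Partner A is `[N-:1]=[N+:5]=[N:9]c1ccc(Cl)cc1`, which bears N1, N5 and N9, and partner B is `[CH:8]#[C:6]c1ccoc1`, which bears C6 and C8. The chlorophenyl ring stands on N9, N1 is the terminal nitrogen of the azide group, and N5 lies between them. The furan ring stands on C6, and C8 is the alkyne carbon that bears hydrogen. Two bonds form, N9-C6 and N1-C8, and a ring of five atoms closes. In the product, the chlorophenyl ring and the furan ring are carried by the neighbouring ring atoms N9 and C6.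

The forecaster pictured both partners as neutral closed-shell molecules with no charged intermediate between them. It reasoned that the barrier would be governed by lost freedom of motion and by the distortion needed to bend the azide group and the alkyne toward their ring shapes. The forecaster expected neither partner to be strongly polarized. It thought the chlorine would activate the azide group only mildly, and the furan ring would act only modestly on the alkyne. The forecaster concluded that the barrier would lie in the range of uncatalysed thermal additions. It reasoned that the closeness of the chlorophenyl and furan rings at N9-C6 would add to that barrier.

For the bond lengths, the forecaster mistook N1 for the more nucleophilic end of the azide group, which is in fact the substituted nitrogen N9, and reasoned that C8 would be the more accessible alkyne carbon. It expected N1-C8 to be the shorter forming bond at the transition state and N9-C6 the longer one. The forecaster judged that both bonds would still be stretched beyond single-bond lengths and that the partners would be only partly bent. The forecaster concluded that the transition state would be central.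

Now to the calculation. Energies are given in free energy (low modes after Grimme, 1 M) at ωB97M-V/def2-TZVP//B3LYP-D3(BJ)/def2-SVP in the gas phase and a barrier is counted from the separated molecules, unless something else is named. The charges are IAO charges and the bond orders are of Wiberg's kind, in the IAO basis, at B3LYP-D3(BJ)/def2-SVP. Turning to the computed path, along the path the bonds change in one stage. The saddle point carries a single imaginary frequency of 426i cm-1. The reacting atoms there form a ring of five atoms.

The optimised saddle point has N9-C6 at 2.33 Å at the transition state. The forecast of 2.35 Å for N9-C6 was 0.02 Å too long, which counts as a hit. The other forming bond comes out with N1-C8 at 2.06 Å. The forecast of 2.15 Å for N1-C8 was 0.09 Å too long, which counts as a hit. The motion across the saddle point is shared out as follows: N9-C6 makes up 28% of the stretching of the two forming bonds in the imaginary mode, and N1-C8 makes up 72% of the stretching of the two forming bonds in the imaginary mode. The closed ring at the end of the path has N9-C6 at 1.37 Å at the product end of the path and N1-C8 at 1.36 Å.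

How far have the bonds come? Within the azide group, the saddle point has a bond order of 1.41 for N9-N5 at the transition state and a bond order of 2.10 for N5-N1, and the alkyne unit has a bond order of 2.47 for C6-C8. Of the two forming bonds, the bond order of N9-C6 at the transition state, 0.21, is smaller than that of N1-C8, 0.36. Along the path, N9-C6 has made 17% of its change in bond order at the transition state, and N1-C8 has made 27% of its change in bond order. The two forming bonds have made 22% of their change in bond order on average. The blind forecast that the transition state would be central does not hold: the transition state is early.

Next comes the flow of charge between the partners: partner B has given up 0.05 e of charge at the transition state, and partner A has taken up 0.05 e of charge at the transition state. The frontier orbitals of the separate partners are the next thing to read. Partner A has the HOMO of partner A at -6.4 eV at B3LYP-D3(BJ)/def2-SVP and the LUMO of partner A at -1.3 eV at B3LYP-D3(BJ)/def2-SVP. Partner B has the HOMO of partner B at -6.4 eV at B3LYP-D3(BJ)/def2-SVP and the LUMO of partner B at -0.5 eV at B3LYP-D3(BJ)/def2-SVP. Across the two partners, the gap from the HOMO of partner A to the LUMO of partner B at B3LYP-D3(BJ)/def2-SVP, 5.9 eV, is larger than the gap from the HOMO of partner B to the LUMO of partner A at B3LYP-D3(BJ)/def2-SVP, 5.1 eV.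

What does it cost to bring the partners into shape? The electronic distortion energy of partner B at B3LYP-D3(BJ)/def2-SVP in the gas phase, 7.7 kcal/mol, is smaller than that of partner A, 20.2 kcal/mol. Once they are in that shape, the calculation finds an electronic interaction energy of -15.3 kcal/mol between the two distorted partners at the transition state at B3LYP-D3(BJ)/def2-SVP in the gas phase. The electronic climb comes out as a 12.5 kcal/mol barrier at B3LYP-D3(BJ)/def2-SVP in the gas phase, in electronic energy, above the separated molecules.

What does a continuum medium do to that climb? At B3LYP-D3(BJ)/def2-SVP, in electronic energy, a conductor-like polarizable continuum model of acetonitrile in place of the gas phase raises the barrier, counted from the separated molecules, by 2.0 kcal/mol. At B3LYP-D3(BJ)/def2-SVP, in electronic energy, the SMD (solvation model based on density) continuum model of acetonitrile in place of the gas phase moves the barrier, counted from the separated molecules, by 1.0 kcal/mol: the two values count as about the same. At B3LYP-D3(BJ)/def2-SVP, in electronic energy, a conductor-like polarizable continuum model of toluene in place of the gas phase raises the barrier, counted from the separated molecules, by 1.2 kcal/mol. At B3LYP-D3(BJ)/def2-SVP, in electronic energy, the SMD (solvation model based on density) continuum model of toluene in place of the gas phase moves the barrier, counted from the separated molecules, by 0.1 kcal/mol: the two values count as about the same.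

Between the two sides of the step stands a reaction energy of -53.8 kcal/mol at ωB97M-V/def2-TZVP//B3LYP-D3(BJ)/def2-SVP in the gas phase, in free energy (low modes after Grimme, 1 M), between the separate, relaxed molecules of the two sides. That leaves the barrier in free energy, the first item of the question. Keeping the structures of the saddle point and of the minima on both sides as B3LYP-D3(BJ)/def2-SVP gave them, the barrier in free energy (low modes after Grimme, 1 M) above the separated molecules in the gas phase is 24.9 kcal/mol at B3LYP-D3(BJ)/def2-SVP, 22.8 kcal/mol at B3LYP-D3(BJ)/6-31G(d), 34.2 kcal/mol at M06-2X/def2-TZVP, 33.0 kcal/mol at ωB97X-D/def2-TZVP and 31.3 kcal/mol at ωB97M-V/def2-TZVP. The blind forecast of 29.5 kcal/mol for the barrier in free energy (low modes after Grimme, 1 M) above the separated molecules at ωB97M-V/def2-TZVP//B3LYP-D3(BJ)/def2-SVP in the gas phase was 1.8 kcal/mol too low, which counts as a hit.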